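`FC(F)(F)[C:4]#[N+:9][O-:6].C[C:7](C)=[CH:2]C(=O)C(F)(F)F`

Ring of atoms first: at the saddle point the reacting atoms C4, N9, O6, C2 and C7 form a ring of five atoms, in this reaction: `FC(F)(F)[C:4]#[N+:9][O-:6].C[C:7](C)=[CH:2]C(=O)C(F)(F)F>>C[C:7]1(C)[C:4](C(F)(F)F)=[N:9][O:6][C@H:2]1C(=O)C(F)(F)F`. The step drawn here, read from left to right, is a 1,3-dipolar cycloaddition of a nitrile oxide to an alkene.

Go through the structures. On the left stands the nitrile oxide `[O-:6][N+:9]#[C:4]C(F)(F)F`: C4 carries a trifluoromethyl group and is triply bonded to N9, and N9 carries O6, with a positive formal charge on N9 and a negative one on O6. Its partner is the alkene `C[C:7](C)=[CH:2]C(=O)C(F)(F)F`: C7 carries two methyl groups, and C2 carries one hydrogen and a carbonyl group whose carbon bears a second trifluoromethyl group. Two bonds form: C4-C7 closes one side of the new ring and O6-C2 closes the other. C7-C2 drops to a single bond. In the product `C[C:7]1(C)[C:4](C(F)(F)F)=[N:9][O:6][C@H:2]1C(=O)C(F)(F)F`, C4 and N9 are joined by a double bond, and C2 keeps its carbonyl group. The saddle point is s-cis: the non-reacting carbonyl group on C2 has its oxygen on the same side of its bond to C2 as the double bond C7-C2.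

The saddle point and the minima on both sides were optimised at B3LYP-D3(BJ)/def2-SVP, and every other level here is a single point on those geometries. What does the step cost at the geometry's own level? What do the other levels give for this same saddle point? How far does each one lie from the geometry's own number, and in which direction?

Convention for everything below: the level is B3LYP-D3(BJ)/def2-SVP in the gas phase, the energies are given in electronic energy and a barrier is counted from the separated molecules, unless something else is named. Start at the geometry's own level, where the step has a barrier of 8.5 kcal/mol at B3LYP-D3(BJ)/def2-SVP in the gas phase, in electronic energy, above the separated molecules. The first single point brings a barrier of 15.4 kcal/mol at B3LYP/6-31G(d)//B3LYP-D3(BJ)/def2-SVP in the gas phase, in electronic energy, above the separated molecules. The second comes out with a barrier of 17.8 kcal/mol at M06-2X/def2-TZVP//B3LYP-D3(BJ)/def2-SVP in the gas phase, in electronic energy, above the separated molecules. The third gives a barrier of 17.5 kcal/mol at ωB97X-D/def2-TZVP//B3LYP-D3(BJ)/def2-SVP in the gas phase, in electronic energy, above the separated molecules.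

Now the reaction energies, levels in the same order. The geometry's own level has a reaction energy of -39.5 kcal/mol at B3LYP-D3(BJ)/def2-SVP in the gas phase, in electronic energy, between the separate, relaxed molecules of the two sides. The first single point brings a reaction energy of -33.9 kcal/mol at B3LYP/6-31G(d)//B3LYP-D3(BJ)/def2-SVP in the gas phase, in electronic energy, between the separate, relaxed molecules of the two sides. The second comes out with a reaction energy of -43.5 kcal/mol at M06-2X/def2-TZVP//B3LYP-D3(BJ)/def2-SVP in the gas phase, in electronic energy, between the separate, relaxed molecules of the two sides. The third gives a reaction energy of -40.6 kcal/mol at ωB97X-D/def2-TZVP//B3LYP-D3(BJ)/def2-SVP in the gas phase, in electronic energy, between the separate, relaxed molecules of the two sides.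

Back to the barrier, for the shifts, again in that order. With B3LYP-D3(BJ)/def2-SVP as the reference, B3LYP/6-31G(d)//B3LYP-D3(BJ)/def2-SVP gives a barrier, counted from the separated molecules, that is 6.9 kcal/mol higher, in electronic energy in the gas phase. Next, with B3LYP-D3(BJ)/def2-SVP as the reference, M06-2X/def2-TZVP//B3LYP-D3(BJ)/def2-SVP gives a barrier, counted from the separated molecules, that is 9.3 kcal/mol higher, in electronic energy in the gas phase. And for the third single point, with B3LYP-D3(BJ)/def2-SVP as the reference, ωB97X-D/def2-TZVP//B3LYP-D3(BJ)/def2-SVP gives a barrier, counted from the separated molecules, that is 9.0 kcal/mol higher, in electronic energy in the gas phase.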